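Let us start with what is drawn. In `Oc1ccc([C:8]([O:5][CH2:7][CH:6]=[CH2:3])=[CH2:4])cc1` the carbon C8 carries three things: the ether oxygen O5, the terminal methylene C4, and a benzene ring with a hydroxy group opposite the point of attachment. O5 is joined to the allyl chain C7, C6, C3. The atoms C4, C8, O5, C7, C6 and C3 make up the reacting array. C4-C3 forms and O5-C7 breaks. C8-O5 rises to a double bond, and so does C7-C6. C4-C8 drops to a single bond, and so does C6-C3. What we end with is the ketone `C=CCCC(=O)c1ccc(O)cc1`. At the saddle point the reacting atoms form a ring of six atoms, a chair.

What would one say with the structures alone? The forecaster reasoned that the aryl ring on C8 would conjugate with the developing carbonyl. It thought that the hydroxy group would push electron density toward C8 and steady the positive character building there as the ether bond loosens. The barrier was therefore expected to lie somewhat below that of an unsubstituted allyl vinyl ether. For the reaction energy, the forecaster argued that a carbonyl double bond is gained for a carbon-carbon double bond and an ether single bond is traded for a carbon-carbon single bond. It expected the conjugated aryl ketone to add further stabilisation to the product side.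

Now we need a convention: barriers are counted from the reactant at its lowest located minimum; unless something else is named they are given in electronic energy, in the gas phase, at ωB97M-V/def2-TZVP//B3LYP-D3(BJ)/def2-SVP. For the climb to the chair, the calculation gives a 29.0 kcal/mol barrier in electronic energy above the reactant at its lowest located minimum at ωB97M-V/def2-TZVP//B3LYP-D3(BJ)/def2-SVP in the gas phase. The blind forecast of 27.0 kcal/mol for the barrier in electronic energy above the reactant at its lowest located minimum at ωB97M-V/def2-TZVP//B3LYP-D3(BJ)/def2-SVP in the gas phase came out 2.0 kcal/mol too low, which counts as a hit. On the energy of the whole step, the blind forecast of -21.0 kcal/mol for the reaction energy in electronic energy between the separate, relaxed molecules of the two sides at ωB97M-V/def2-TZVP//B3LYP-D3(BJ)/def2-SVP in the gas phase came out 1.3 kcal/mol too high, which counts as a hit.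

The same saddle point can be quoted in other kinds of energy, so we walk along them. With vibrations in their ground state, we find a 28.1 kcal/mol barrier in electronic energy with zero-point energy above the reactant at its lowest located minimum at ωB97M-V/def2-TZVP//B3LYP-D3(BJ)/def2-SVP in the gas phase. Then the thermal terms: going from electronic energy to enthalpy at B3LYP-D3(BJ)/def2-SVP in the gas phase lowers the barrier, counted from the reactant at its lowest located minimum, by 1.4 kcal/mol. The free energy of activation is the free-energy gap between the saddle point and the starting minimum, the quantity that enters the rate expression of transition state theory. Here we write on the board a 29.5 kcal/mol barrier in free energy (harmonic, 1 atm) above the reactant at its lowest located minimum at ωB97M-V/def2-TZVP//B3LYP-D3(BJ)/def2-SVP in the gas phase. With the soft vibrations handled separately, the value is a 29.1 kcal/mol barrier in free energy (low modes after Grimme, 1 atm) above the reactant at its lowest located minimum at ωB97M-V/def2-TZVP//B3LYP-D3(BJ)/def2-SVP in the gas phase. Changing the standard state leaves us with a 29.1 kcal/mol barrier in free energy (low modes after Grimme, 1 M) above the reactant at its lowest located minimum at ωB97M-V/def2-TZVP//B3LYP-D3(BJ)/def2-SVP in the gas phase.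

There remains the starting point of the count. Following the path back from the chair leads to a minimum of its own, and from there we have a 26.8 kcal/mol barrier in electronic energy above the minimum at the reactant end of the path at ωB97M-V/def2-TZVP//B3LYP-D3(BJ)/def2-SVP in the gas phase.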